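In `Cc1ccccc1C(=O)N(C[CH:8]=[CH2:6])c1nccc(-c2ccccc2)[c:1]1>>Cc1ccccc1C(=O)N1C[C@H:8]([CH2:6])[c:1]2c(-c3ccccc3)ccnc21`, how close do C1 and C8 stand at the saddle point, and what does the closure cost?

The change drawn is an attack of an aryl radical on an allyl group that makes a five-membered ring.

The answer begins with the drawn structures. In the reactant, C1 is the pyridine carbon that bears the unpaired electron. On one side it has the ring carbon carrying the phenyl group, and on the other the ring carbon carrying the amide nitrogen. That nitrogen also bears a methylbenzoyl group and the allyl group, whose inner alkene carbon is C8 and whose terminal methylene carbon is C6. The bond C8-C1 forms in this step, and C6-C8 drops to a single bond. The product holds a new five-membered ring fused to the pyridine ring, and the unpaired electron sits on a methylene carbon outside that ring. C8 bears that methylene group and one hydrogen.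

Two questions arise from these structures. How far apart are C8 and C1 at the saddle? And how much has the alkene bond C6-C8 stretched there?

The transition state has C8-C1 measuring 2.32 Å in the transition structure and a C6-C8 distance of 1.34 Å at the transition state. Beside these stand a C6-C8 distance of 1.32 Å at the reactant end, a C6-C8 distance of 1.48 Å at the path's end and a C8-C1 distance of 1.52 Å at the end of the path.

What remains is the energy: how high does the barrier lie, and where does the step finish? Here, counting starts at the starting minimum, with gas-phase electronic energy. A neural network potential named OrbMol v2 gave both geometries and energies. The ring closure has a barrier that comes to 1.7 kcal/mol. The step as drawn has a reaction energy that comes to -34.9 kcal/mol from start to end of the path. The path began from a single initial conformer. The potential mimics ωB97M-V/def2-TZVPD.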